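The bonds to be made and broken in `[CH3:2][OH:7].COC(=O)c1ccc([C:5](C)=[O:3])cc1>>[CH2:2]=[O:7].COC(=O)c1ccc([C@H:5](C)[OH:3])cc1` are four: H2-C5 and H7-O3 form, H2-C2 and O7-H7 break. Two further bonds change their character: C2-O7 rises to a double bond and C5-O3 drops to a single bond.

The small partner has a single carbon, C2, which carries three hydrogens, one of them named H2, and is joined to the oxygen O7, whose hydrogen is H7. The large partner is built on a six-membered benzene ring with two substituents on opposite ring carbons. One of these is a methyl ester group. The other is a ketone group, in which the carbonyl carbon C5 also holds a methyl group and is double-bonded to O3. The ester group, the ring and the methyl group on C5 stand on no list of changing bonds.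

Each hydrogen can be traced across the arrow. H2 starts on carbon and ends on carbon: H2-C2 breaks and H2-C5 forms. H7 starts on oxygen and ends on oxygen: O7-H7 breaks and H7-O3 forms. The small partner thus gives up one hydrogen from each of its two heavy atoms, and each end of the ketone group receives one. C2 retains two hydrogens and a double bond to O7, so the one-carbon product is formaldehyde. C5 now bears the former H2, the methyl group, the ring and O3, and O3 bears the former H7, so the ketone has become a secondary alcohol, drawn with a defined configuration at C5. Outside the ester group, each side of the arrow holds one carbon-oxygen double bond, at C5-O3 on the left and at C2-O7 on the right. All six changes belong to this one step, which passes through one saddle point.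

No structure was relaxed in a solvent: each number there rests on single points at the gas-phase geometries and is set against the gas phase; energies are electronic, at B3LYP-D3(BJ)/def2-SVP, the barrier counted from the complex of the two partners; 0.5 kcal/mol or less counts as about the same. The calculation assigns this exchange of two hydrogens a barrier of 36.9 kcal/mol in the gas phase. With the conductor-like model, acetonitrile lowers the barrier by 0.5 kcal/mol; toluene lowers it by 0.3 kcal/mol: both count as about the same as in the gas phase. With SMD, acetonitrile lowers the barrier by 0.9 kcal/mol; toluene lowers it by 0.3 kcal/mol: the second counts as about the same as in the gas phase. For each solvent the two continuum models, the conductor-like one and SMD, give barriers within 0.5 kcal/mol of each other. Charges are IAO charges. The named atoms are the two travelling hydrogens H7 and H2, C2 and O7 of the small partner, and C5 and O3 of the ketone group; at them H2-C5 and H7-O3 form, H2-C2 and O7-H7 break, C2-O7 rises to a double bond and C5-O3 drops to a single bond. The named atoms bear 0.30 e less charge, whatever its sign, at the transition state than at the reactant end of the path. Take 100 steps computed alike whose named atoms bear over 0.10 e less charge, signs aside, at the transition state: acetonitrile in the conductor-like model lowers the barrier in 31 of them, leaves it about the same in 35 and raises it in 34; this step is among the 35 with about the same barrier; in SMD acetonitrile lowers this step's barrier.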